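Let's begin with what you can read off the two molecules as drawn, `C/[N+:8]([CH2-:2])=[CH:3]\C` and `COC(=O)C[C:4]#[CH:5]`. In the nitrogen compound, N8 carries a methyl group and the formal positive charge, and it stands between two carbons. C2 is a methylene end with the formal negative charge. C3 is joined to N8 by a double bond and bears one hydrogen and a methyl group. In the other molecule, the triple bond runs between C4 and C5. C5 is the terminal carbon, with one hydrogen, while C4 carries a methylene group that leads on to the ester group. That gives each molecule one reacting carbon with a substituent, C3 and C4, and one without, C2 and C5.

How can these four carbons pair up? There are two ways. In `C/[N+:8]([CH2-:2])=[CH:3]\C.COC(=O)C[C:4]#[CH:5]>>COC(=O)C[C:4]1=[CH:5][C@H:3](C)[N:8](C)[CH2:2]1`, which goes by the name substituted carbon at unsubstituted carbon, C3-C5 and C2-C4 form. In `C/[N+:8]([CH2-:2])=[CH:3]\C.COC(=O)C[C:4]#[CH:5]>>COC(=O)C[C:4]1=[CH:5][CH2:2][N:8](C)[C@H:3]1C`, named substituted carbon at substituted carbon, C3-C4 and C2-C5 form. The products are `COC(=O)C[C:4]1=[CH:5][C@H:3](C)[N:8](C)[CH2:2]1` and `COC(=O)C[C:4]1=[CH:5][CH2:2][N:8](C)[C@H:3]1C`. Each has a five-membered ring with the nitrogen in it and a double bond between C4 and C5. On both paths C3-N8 drops to a single bond.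

So what is open? What barrier does each pairing have? What do the two new bonds look like on the way? And where do the two transition states differ?

Follow the substituted carbon at unsubstituted carbon path. At its transition state the reacting atoms form a ring of five atoms. How long are the two forming bonds? The optimised structure has C3-C5 at 2.50 Å and C2-C4 at 2.56 Å at the transition state of the substituted carbon at unsubstituted carbon path.

Now the rival pairing, where C3 goes to C4 and C2 goes to C5. Again the reacting atoms form a ring of five atoms. Here the calculation finds C3-C4 at 2.61 Å and C2-C5 at 2.52 Å at the transition state of the substituted carbon at substituted carbon path.

What barrier does each path have? For all that comes next, unless the sentence names something else, read every energy as electronic energy at ωB97M-V/def2-TZVP on geometries from B3LYP-D3(BJ)/def2-SVP in the gas phase and every barrier as measured from the separated molecules. Set side by side, the barrier in electronic energy above the separated molecules at ωB97M-V/def2-TZVP//B3LYP-D3(BJ)/def2-SVP in the gas phase on the substituted carbon at substituted carbon path, -4.5 kcal/mol, and that on the substituted carbon at unsubstituted carbon path, -4.3 kcal/mol, are about the same. As for the gap, the barrier in electronic energy above the separated molecules at ωB97M-V/def2-TZVP//B3LYP-D3(BJ)/def2-SVP in the gas phase of the substituted carbon at unsubstituted carbon path and that of the substituted carbon at substituted carbon path lie 0.2 kcal/mol apart, which counts as about the same. Can you name one path from these figures? The substituted carbon at substituted carbon path and the substituted carbon at unsubstituted carbon path lie too close to name a winner. And the products? The reaction energy in electronic energy between the separate, relaxed molecules of the two sides at ωB97M-V/def2-TZVP//B3LYP-D3(BJ)/def2-SVP in the gas phase on the substituted carbon at substituted carbon path, -94.0 kcal/mol, and that on the substituted carbon at unsubstituted carbon path, -93.7 kcal/mol, are about the same.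

What, then, sets the two transition states apart? Turn to the charges, and to how far the bonds have come: charges are IAO charges and bond orders are Wiberg bond orders in the IAO basis, at B3LYP-D3(BJ)/def2-SVP. Take C3, the carbon with the methyl group. The charge on C3 at the transition state of the substituted carbon at substituted carbon path, -0.16 e, is more negative than that at the transition state of the substituted carbon at unsubstituted carbon path, -0.12 e. Now C2, the methylene end. The charge on C2 at the transition state of the substituted carbon at substituted carbon path, -0.32 e, is more positive than that at the transition state of the substituted carbon at unsubstituted carbon path, -0.35 e. What about the carbons of the triple bond? One path has -0.24 e on C5 at the transition state of the substituted carbon at substituted carbon path and -0.07 e on C4. The other has -0.26 e on C5 at the transition state of the substituted carbon at unsubstituted carbon path and -0.05 e on C4.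

Does one new bond outrun its partner on either path? C3-C5 and C2-C4 are about equally far along at the transition state of the substituted carbon at unsubstituted carbon path. Likewise, C2-C5 and C3-C4 are about equally far along at the transition state of the substituted carbon at substituted carbon path. And where on the path do these structures stand? The transition state is early in both paths.

One further pair of barriers remains for you to set beside the ones above: the barrier in electronic energy above the separated molecules at B3LYP-D3(BJ)/def2-SVP in the gas phase on the substituted carbon at substituted carbon path, -7.5 kcal/mol, and that on the substituted carbon at unsubstituted carbon path, -7.0 kcal/mol, are about the same.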